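`C[CH:1]=[O:3].C[C@@H:8](N)O`

Which bonds have to be made and broken among C1, O3, C8 and H8 in this reaction, `C[CH:1]=[O:3].C[C@@H:8](N)O>>C[C@H:1]([OH:3])[C@:8](C)(N)O`? Its class: steps of two public data sets, computed anew, in which bonds between the same elements form, break and change their order in the same pattern. Now read the two molecules with me. One of them is acetaldehyde: C1 carries a methyl group and a hydrogen, and it is doubly bonded to O3, which carries nothing else. Its partner has two carbon atoms, and the labelled one is C8. What sits on C8? A methyl group, an amino group, a hydroxyl group and the hydrogen H8, and C8 is a stereocentre as drawn. That gives you four named atoms to watch, two on each molecule. Which bonds form? Two of them: C8-C1 joins the two molecules through carbon, and H8-O3 puts the hydrogen on the oxygen. Which bond breaks? One, C8-H8. And what of C1-O3? That bond drops to a single bond, and C1 and O3 stay joined. All of these changes belong to the same step. Which atoms make up the ring at the saddle point? C8, C1, O3 and H8: there the reacting atoms form a ring of four atoms. What is new in the product? It has a chain of four carbon atoms, with the new bond between C1 and C8 at its centre. C1 now bears a methyl group, a hydrogen, C8 and a hydroxyl group made of O3 and the former H8. C8 now bears a methyl group, an amino group, a hydroxyl group and C1, and both C1 and C8 are stereocentres as drawn. Electronic energies in the gas phase, barriers from the separated molecules; both levels on geometries from B3LYP-D3(BJ)/def2-SVP. This step's barrier is 75.7 kcal/mol at M06-2X/def2-TZVP and 76.8 kcal/mol at ωB97M-V/def2-TZVP: it moves by +1.1 kcal/mol. Among the 89 steps of its class computed alike the median move is +0.6 kcal/mol; between -0.9 kcal/mol and +1.2 kcal/mol lie eight of ten: this step lies inside that span. A next step of this class computed alike: its barrier at M06-2X/def2-TZVP plus the class's median, give or take 1.5 kcal/mol, is what to expect at ωB97M-V/def2-TZVP: it held in eight of ten or more of these steps. For this step too the sum came within the allowance: 76.3 kcal/mol, 0.5 kcal/mol from its barrier at ωB97M-V/def2-TZVP; taken as it is, the barrier at M06-2X/def2-TZVP misses that at ωB97M-V/def2-TZVP by 1.1 kcal/mol; this step is itself among the 89 steps counted.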